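Let us start with what is drawn on the board: `c1coc([C@H:1]([C:4]#[CH:8])[O:2][CH:5]=[CH2:9])n1`. C1 is a stereocentre that carries three groups besides its hydrogen. One is the oxazole ring, one is the ethynyl group through C4, and one is the vinyloxy group through O2. The alkyne end C8 bears only hydrogen, and C9 is an unsubstituted methylene end.

Counting from C1 through O2, C5, C9, C8 and C4 we find six atoms, and these make up the ring of six atoms at the transition state. C9-C8 forms and O2-C1 breaks. C5-O2 rises to a double bond, as does C1-C4. C9-C5 drops to a single bond, and C4-C8 drops to a double bond. What we end with is the allenyl aldehyde `O=CCC=C=Cc1ncco1`.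

Before we look at any energy, we retell a blind forecast made from the structures alone. The forecaster reasoned that the oxazole ring on C1 could stabilise whatever radical or positive character develops there as the bond to oxygen stretches. It thought that the unsubstituted ends C8 and C9 should meet without hindrance, so the barrier was expected to lie somewhat under that of the parent ether. For the reaction energy, the forecaster argued that the new carbonyl group should pay for the change from alkyne to allene. It also thought that conjugation of the allene with the oxazole ring would help.

Now we fix our convention: barriers are counted from the reactant at its lowest located minimum; unless something else is named they are given in electronic energy, in the gas phase, at ωB97M-V/def2-TZVP//B3LYP-D3(BJ)/def2-SVP. For this saddle point we get a barrier in electronic energy above the reactant at its lowest located minimum at ωB97M-V/def2-TZVP//B3LYP-D3(BJ)/def2-SVP in the gas phase that comes to 30.9 kcal/mol. The blind forecast of 27.0 kcal/mol for the barrier in electronic energy above the reactant at its lowest located minimum at ωB97M-V/def2-TZVP//B3LYP-D3(BJ)/def2-SVP in the gas phase lies 3.9 kcal/mol under the calculated value.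

Next comes the energy of the two sides, where the blind forecast of -17.0 kcal/mol for the reaction energy in electronic energy between the separate, relaxed molecules of the two sides at ωB97M-V/def2-TZVP//B3LYP-D3(BJ)/def2-SVP in the gas phase lies 10.3 kcal/mol over the calculated value.

We keep the same geometries and change only the level, and then the barrier in electronic energy above the reactant at its lowest located minimum in the gas phase, always with the saddle point and the minima on both sides as optimised at B3LYP-D3(BJ)/def2-SVP, comes to 23.7 kcal/mol at B3LYP-D3(BJ)/def2-SVP, 31.1 kcal/mol at M06-2X/6-311+G(d,p), 26.7 kcal/mol at PBE0-D3(BJ)/def2-SVP, 30.5 kcal/mol at ωB97X-D/def2-TZVP and 30.9 kcal/mol at ωB97M-V/def2-TZVP. Going through the shifts one by one, set against B3LYP-D3(BJ)/def2-SVP, PBE0-D3(BJ)/def2-SVP//B3LYP-D3(BJ)/def2-SVP raises the barrier, counted from the reactant at its lowest located minimum, by 3.0 kcal/mol, both in electronic energy in the gas phase. Then, set against B3LYP-D3(BJ)/def2-SVP, ωB97X-D/def2-TZVP//B3LYP-D3(BJ)/def2-SVP raises the barrier, counted from the reactant at its lowest located minimum, by 6.8 kcal/mol, both in electronic energy in the gas phase. Finally, set against B3LYP-D3(BJ)/def2-SVP, M06-2X/6-311+G(d,p)//B3LYP-D3(BJ)/def2-SVP raises the barrier, counted from the reactant at its lowest located minimum, by 7.4 kcal/mol, both in electronic energy in the gas phase.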